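`c1ccc([N+:2](=[CH2:1])[O-:6])cc1.O=[N+]([O-])[CH:8]=[CH2:5]`

Two new bonds have to be made, C1-C8 and O6-C5, in the reaction as drawn: `c1ccc([N+:2](=[CH2:1])[O-:6])cc1.O=[N+]([O-])[CH:8]=[CH2:5]>>O=[N+]([O-])[C@H:8]1[CH2:1][N:2](c2ccccc2)[O:6][CH2:5]1`. As drawn, from left to right, this step is a 1,3-dipolar cycloaddition of a nitrone to an alkene. Trust none of that until the atoms have been read one by one. C1 is the methylene end of the nitrone, doubly bonded to N2. N2 holds three things: C1, the phenyl ring and O6. The drawing puts a positive formal charge on N2 and a negative one on O6. On the other partner, C8 carries the nitro group and one hydrogen, and C5 is the methylene end of the alkene. Two drawn double bonds are involved as well: C1-N2 drops to a single bond, and C8-C5 drops to a single bond. Check the joins in the drawn product: C8 is bonded to C1, C1 to N2, N2 to O6, O6 to C5 and C5 back to C8, so a ring of five atoms closes. In that ring N2 carries the phenyl ring, N2 and O6 carry no formal charge, and C8 still carries the nitro group.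

Distances and energies are what the drawings leave open, and a sceptic wants their terms stated. Here the level is B3LYP-D3(BJ)/def2-SVP in the gas phase, energies are told in electronic energy and a barrier is measured from the complex of the two partners, save where something else is named. The charges are IAO charges and the bond orders are of Wiberg's kind, in the IAO basis.

Now the pairs of atoms themselves. How far apart do C1 and C8 stand, and O6 and C5, and what energy goes with those distances? At 4% of the stretch of the path in which the bonds change, the electronic energy at B3LYP-D3(BJ)/def2-SVP in the gas phase is 1.4 kcal/mol above the complex of the two partners, with C1-C8 at 2.70 Å (bond order 0.07), O6-C5 at 2.37 Å (0.13).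

Keep an eye on C1 and C5, the two methylene ends. Where does the transition state lie on this path? The transition state comes at 45% of the stretch of the path in which the bonds change. How high does it stand? The calculation gives a 6.3 kcal/mol barrier at B3LYP-D3(BJ)/def2-SVP in the gas phase, in electronic energy, above the complex of the two partners. Beside it stands a 9.3 kcal/mol barrier at ωB97M-V/def2-TZVP//B3LYP-D3(BJ)/def2-SVP in the gas phase, in electronic energy, above the complex of the two partners.

The transition state is endo, with the nitro group as the reference, and its reacting atoms form a ring of five atoms. Is it early or late, going by the bond orders? Early or late is judged here by the bond orders: on average the two forming bonds have come 35% of their way at the transition state (early under 40%, late over 60%), which makes it early; the place on the way, in per cent of the stretch, is a second measure. The path runs in one stage.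

And what of C1-C8 and O6-C5 on the far side of that saddle? At 75% of the stretch of the path in which the bonds change, the electronic energy at B3LYP-D3(BJ)/def2-SVP in the gas phase is 4.6 kcal/mol below the complex of the two partners, with C1-C8 at 1.91 Å (bond order 0.70), O6-C5 at 1.69 Å (0.76). The point at 75% of that stretch is not the path's end: its energy stands 23.1 kcal/mol above the minimum at the product end of the path. The step carries a -27.7 kcal/mol reaction energy at B3LYP-D3(BJ)/def2-SVP in the gas phase, in electronic energy, between the minima at the two ends of the path.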